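Note to self, groups first, straight off the drawing: `CC[C:8]#[N+:1][CH2-:3].COC[CH:6]=[CH2:2]>>CC[C:8]1=[N:1][CH2:3][C@@H:6](COC)[CH2:2]1`. The step drawn here, read from left to right, is a 1,3-dipolar cycloaddition of a nitrile ylide to an alkene. The ylide has its reacting atoms in a chain, C8, N1 and C3. C8 carries an ethyl group and is joined to N1 by a triple bond. N1 bears the formal plus charge. C3 is a methylene end with the formal minus charge. The alkene has a methylene end at C2, while C6 carries one hydrogen and a methoxymethyl group, whose oxygen stands one carbon away from C6. On the right there is a single neutral molecule, built on a five-membered ring of C8, N1, C3, C6 and C2. C8-C2 is a new bond, linking the ethyl-bearing carbon to the alkene's methylene end. C3-C6 is the other new bond, linking the ylide's methylene end to the carbon with the methoxymethyl group. C2-C6 drops to a single bond. The link between the ethyl-bearing carbon and nitrogen is drawn as a double bond in the ring, and the formal charges are gone. C6 is a stereocentre in the product, with its configuration given in the drawing; its neighbours are C2, C3, the methoxymethyl carbon and a hydrogen. Reaction energies are differences between the separate, relaxed molecules of the two sides; electronic energies in the gas phase are used throughout; one set of geometries, optimised at B3LYP-D3(BJ)/def2-SVP, serves both levels. From B3LYP-D3(BJ)/def2-SVP to B3LYP-D3(BJ)/def2-TZVP this step's reaction energy goes from -73.4 kcal/mol to -68.0 kcal/mol; that is a shift of +5.4 kcal/mol. Over 262 counted steps of this class, the shift has its median at +4.9 kcal/mol; +4.1 kcal/mol to +5.8 kcal/mol holds eight of ten; among those counted, this step lies inside that span. For a further step of this class, the reaction energy at B3LYP-D3(BJ)/def2-TZVP is estimated as the one at B3LYP-D3(BJ)/def2-SVP plus 4.9 kcal/mol, allowing 0.9 kcal/mol, as far as that span reaches from the median; the margin is on the shift between the two levels alone, not on how accurate either level is. Applied to this step, the rule turns -73.4 kcal/mol into -68.5 kcal/mol (plus 4.9 kcal/mol), where B3LYP-D3(BJ)/def2-TZVP gives -68.0 kcal/mol, 0.5 kcal/mol away, inside the margin. This step's reaction energy is better taken from ωB97M-V/def2-TZVP, which on the same geometries gives -79.4 kcal/mol.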